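`N#Cc1ccc([N:5]=[N+:8]=[N-:9])cc1.C/[CH:2]=[CH:3]\OC(F)(F)F`

Five atoms make up the ring in which the bonds change: N5, N8 and N9 of the azide, C2 and C3 of the alkene. A sceptic asks to see the drawing before any claim: `N#Cc1ccc([N:5]=[N+:8]=[N-:9])cc1.C/[CH:2]=[CH:3]\OC(F)(F)F>>C[C@@H:2]1[N:5](c2ccc(C#N)cc2)[N:8]=[N:9][C@@H:3]1OC(F)(F)F`.

As drawn, from left to right, this step is a 1,3-dipolar cycloaddition of an azide to an alkene.

Read the labels with care. On the left, N5 carries the benzene ring with the cyano group at its para position, N8 carries the formal positive charge, and N9, the terminal nitrogen, carries the formal negative one. C2 bears a methyl group, C3 bears a trifluoromethoxy group, and a double bond joins the two carbons. On the right, the atoms N5, N8, N9, C3 and C2 stand in a new ring of five members. Two bonds form, N5-C2 and N9-C3. C2-C3 drops to a single bond, and so does N5-N8. The benzene ring stays on N5, the methyl group stays on C2 and the trifluoromethoxy group stays on C3. Counting atoms across the arrow is the cheapest check of all: nothing is lost, nothing is gained, and no hydrogen moves.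

The drawing ends there. Energies and distances need a calculation and a stated setting. The setting, unless another is named: electronic energy, B3LYP-D3(BJ)/def2-SVP, the gas phase, with a barrier measured from the complex of the two partners. Bond orders are Wiberg bond orders in the IAO basis. The path runs in one stage.

Where on the way does the transition state lie? The transition state is reached at 43% of the stretch of the path in which the bonds change. How high does that point stand? In the calculation the climb comes out as a 23.9 kcal/mol barrier above the complex of the two partners, in electronic energy at B3LYP-D3(BJ)/def2-SVP in the gas phase. Beside it stands a 27.9 kcal/mol barrier above the complex of the two partners, in electronic energy at ωB97M-V/def2-TZVP//B3LYP-D3(BJ)/def2-SVP in the gas phase. And how far have the bond changes come there? Judged by how far the bond changes have come at the transition state, 36% on average (under 40% early, over 60% late), the transition state is early; the per cent of the stretch says where it lies on the way, which is another measure.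

Distances deserve the same check. N5 and C2 are one pair to watch, N9 and C3 the other. What separates each pair once the transition state lies behind? Once 50% of the stretch of the path in which the bonds change lies behind, the electronic energy at B3LYP-D3(BJ)/def2-SVP in the gas phase has come to 23.4 kcal/mol above the complex of the two partners; N5-C2 measures 2.13 Å (bond order 0.38), N9-C3 measures 2.01 Å (0.48).

A sceptic keeps asking about the same two pairs of atoms, N5 with C2 and N9 with C3. At the outer limit of the stretch, how long are N5-C2 and N9-C3? Once 99% of that stretch lies behind, the energy has come to -7.5 kcal/mol; N5-C2 measures 1.62 Å (bond order 0.87), N9-C3 measures 1.51 Å (0.96).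

A caution: the point at 99% of that stretch is not the path's end: its energy stands 10.7 kcal/mol above the minimum at the product end of the path. The calculation gives a -18.2 kcal/mol reaction energy between the minima at the two ends of the path, in electronic energy at B3LYP-D3(BJ)/def2-SVP in the gas phase.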